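The question is what barrier each of the four paths from `C=CC(=C)C1CC1` and `C=C(Br)C=O` has, and what sets their transition states apart.

Every path starts from the same two molecules, the diene `C1CC1[C:8]([CH:6]=[CH2:4])=[CH2:5]` and the alkene `O=C[C:3](Br)=[CH2:9]`. The diene ends in two methylene carbons, C4 and C5, and C5 is bonded to C8, the carbon that carries the cyclopropyl ring. The alkene has a methylene end, C9, and a substituted end, C3, which carries the bromine and the formyl group. Two bonds form on every path and close a ring of six atoms. On every path C6-C8 rises to a double bond, while C4-C6, C8-C5 and C3-C9 each drop to a single bond.

What differs is the pairing of the ends. On the meta paths C4-C9 and C5-C3 form; on the para paths C4-C3 and C5-C9 form. Each pairing then goes by two names, exo and endo, which gives four paths: exo meta, endo para, endo meta and exo para. Exo meta and endo meta both lead to `O=C[C@@:3]1(Br)[CH2:9][CH2:4][CH:6]=[C:8](C2CC2)[CH2:5]1`; endo para leads to `O=C[C@@:3]1(Br)[CH2:4][CH:6]=[C:8](C2CC2)[CH2:5][CH2:9]1` and exo para to `O=C[C@:3]1(Br)[CH2:4][CH:6]=[C:8](C2CC2)[CH2:5][CH2:9]1`, two drawings that are mirror images, though each path gives both enantiomers.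

Two things are open. How far has each new bond come at each transition state? What barrier does each path have?

The reacting atoms form a ring of six atoms at all four transition states, each of them with the formyl group s-cis to the reacting C3-C9 double bond. The bond orders are of Wiberg's kind, in the IAO basis, at B3LYP-D3(BJ)/def2-SVP. The exo meta path shows 2.04 Å for C4-C9 and 2.63 Å for C5-C3 at the transition state of the exo meta path. In the same structure, C4-C9 has covered 47% of the way to its product bond order, and C5-C3 has covered 20% of the way to its product bond order. The endo para path, with the other pairing, has 2.78 Å for C4-C3 and 2.02 Å for C5-C9 at the transition state of the endo para path. Here C4-C3 has covered 13% of the way to its product bond order, and C5-C9 has covered 47% of the way to its product bond order. The endo meta path returns to the meta pairing and shows 2.03 Å for C4-C9 and 2.65 Å for C5-C3 at the transition state of the endo meta path. For this structure, C4-C9 has covered 47% of the way to its product bond order, and C5-C3 has covered 18% of the way to its product bond order. The exo para path has 2.78 Å for C4-C3 and 2.00 Å for C5-C9 at the transition state of the exo para path. In this one, C4-C3 has covered 15% of the way to its product bond order, and C5-C9 has covered 49% of the way to its product bond order.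

What remains is the height of each barrier. What follows is electronic energy at ωB97M-V/def2-TZVP on geometries from B3LYP-D3(BJ)/def2-SVP in the gas phase wherever nothing else is named, with each barrier counted from the separated molecules. For the four paths, in rising order of the barrier in electronic energy above the separated molecules at ωB97M-V/def2-TZVP//B3LYP-D3(BJ)/def2-SVP in the gas phase: the endo para path, 12.2 kcal/mol; the exo para path, 14.2 kcal/mol, and the endo meta path, 14.7 kcal/mol, about the same; the exo meta path, 16.0 kcal/mol. Within the para pairing, the two names can be set against each other: the endo para path is favoured over the exo para path, of the paths computed. For that pair, the barrier in electronic energy above the separated molecules at ωB97M-V/def2-TZVP//B3LYP-D3(BJ)/def2-SVP in the gas phase of the exo para path lies 2.0 kcal/mol above that of the endo para path.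

How far apart do the two sides of each reaction lie? In rising order of the reaction energy in electronic energy between the separate, relaxed molecules of the two sides at ωB97M-V/def2-TZVP//B3LYP-D3(BJ)/def2-SVP in the gas phase: the endo para path, -50.2 kcal/mol, and the exo meta path, -50.2 kcal/mol, and the exo para path, -50.2 kcal/mol, and the endo meta path, -50.1 kcal/mol, about the same.

Then the transition states themselves. Where on the path do they stand? The transition state is early in all four paths. Which new bond has come further on each path? On the two meta paths, at the transition state of the exo meta path, C4-C9 is further along than C5-C3, and at the transition state of the endo meta path, C5-C3 is less advanced than C4-C9. On the two para paths, C5-C9 is further along than C4-C3 at the transition state of the endo para path, and C5-C9 is further along than C4-C3 at the transition state of the exo para path.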